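`C/[N:3]=[N+:1](\C)[N-:5]C.C1[CH:6]=[CH:7]1`

How high is the barrier of the step below, and in which kind of energy and from which zero is it counted? Each of the nitrogens N1, N3 and N5 carries a methyl group, with a formal positive charge on N1 and a formal negative charge on N5. C6 and C7 each bear one hydrogen, and both are bonded to a methylene group in a three-membered ring. The step as drawn is `C/[N:3]=[N+:1](\C)[N-:5]C.C1[CH:6]=[CH:7]1>>C[N:3]1[N:1](C)[N:5](C)[C@H:7]2C[C@@H:6]12`. The step drawn here, read from left to right, is a 1,3-dipolar cycloaddition of an azimine to an alkene. Two bonds form, N3-C6 and N5-C7, and they close a five-membered ring of N3, N1, N5, C7 and C6 on the three-membered ring. C6-C7 drops to a single bond, and so does N3-N1.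

The forecaster reasoned that the alkene would need little distortion because it was already bent. It reasoned that the small and flexible azimine would align its terminal nitrogens easily with C6 and C7. It expected the methyl-bearing dipole to attack the alkene's pi bond easily. The forecaster reasoned that exchanging the alkene's pi bond and the azimine's pi system for two new nitrogen-carbon sigma bonds would run strongly downhill. It expected further release from C6 and C7 giving up their trigonal geometry in the small ring. It expected the lone pairs on adjacent nitrogens of the product to repel and to count against this release.

What follows is electronic energy at ωB97M-V/def2-TZVP on geometries from B3LYP-D3(BJ)/def2-SVP in the gas phase wherever nothing else is named, with each barrier counted from the separated molecules. The exo saddle point carries a barrier of 13.1 kcal/mol in electronic energy above the separated molecules at ωB97M-V/def2-TZVP//B3LYP-D3(BJ)/def2-SVP in the gas phase. The blind forecast of 9.0 kcal/mol for the barrier in electronic energy above the separated molecules at ωB97M-V/def2-TZVP//B3LYP-D3(BJ)/def2-SVP in the gas phase lies 4.1 kcal/mol under the calculated value.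

Next on the ladder of energies comes a barrier of 14.3 kcal/mol in electronic energy with zero-point energy above the separated molecules at ωB97M-V/def2-TZVP//B3LYP-D3(BJ)/def2-SVP in the gas phase. The thermal correction then gives a barrier of 13.7 kcal/mol in enthalpy above the separated molecules at ωB97M-V/def2-TZVP//B3LYP-D3(BJ)/def2-SVP in the gas phase. The step up to free energy brings a barrier of 26.3 kcal/mol in free energy (harmonic, 1 atm) above the separated molecules at ωB97M-V/def2-TZVP//B3LYP-D3(BJ)/def2-SVP in the gas phase. The treatment of low modes after Grimme gives each vibration an entropy between that of a harmonic oscillator and that of a free rotor, closer to the rotor the softer the vibration, while zero-point energy and enthalpy stay harmonic. This treatment yields a barrier of 26.4 kcal/mol in free energy (low modes after Grimme, 1 atm) above the separated molecules at ωB97M-V/def2-TZVP//B3LYP-D3(BJ)/def2-SVP in the gas phase. A change of standard state gives a barrier of 24.5 kcal/mol in free energy (low modes after Grimme, 1 M) above the separated molecules at ωB97M-V/def2-TZVP//B3LYP-D3(BJ)/def2-SVP in the gas phase. The harmonic counterpart is a barrier of 24.4 kcal/mol in free energy (harmonic, 1 M) above the separated molecules at ωB97M-V/def2-TZVP//B3LYP-D3(BJ)/def2-SVP in the gas phase.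

The count can also begin at the complex that the two partners form. From that zero the calculation finds a barrier of 17.6 kcal/mol in electronic energy above the complex of the two partners at ωB97M-V/def2-TZVP//B3LYP-D3(BJ)/def2-SVP in the gas phase. The same zero with the low-mode treatment gives a barrier of 19.6 kcal/mol in free energy (low modes after Grimme, 1 atm) above the complex of the two partners at ωB97M-V/def2-TZVP//B3LYP-D3(BJ)/def2-SVP in the gas phase. Counted from the complex of the two partners the barrier in electronic energy at B3LYP-D3(BJ)/def2-SVP in the gas phase is 5.9 kcal/mol higher than counted from the separated molecules. One caution: in a basis of this size each partner borrows the other's basis functions once the two are close, which lowers the complex and the transition state by a few kcal/mol against the separated molecules (basis-set superposition).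

The step shows a -45.6 kcal/mol reaction energy in electronic energy between the minima at the two ends of the path at B3LYP-D3(BJ)/def2-SVP in the gas phase. The calculation finds a -50.2 kcal/mol reaction energy in electronic energy between the minima at the two ends of the path at ωB97M-V/def2-TZVP//B3LYP-D3(BJ)/def2-SVP in the gas phase. The step also carries a -58.9 kcal/mol reaction energy in electronic energy between the separate, relaxed molecules of the two sides at ωB97M-V/def2-TZVP//B3LYP-D3(BJ)/def2-SVP in the gas phase. The blind forecast of -48.0 kcal/mol for the reaction energy in electronic energy between the separate, relaxed molecules of the two sides at ωB97M-V/def2-TZVP//B3LYP-D3(BJ)/def2-SVP in the gas phase lies 10.9 kcal/mol over the calculated value.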